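The first reaction is `C[CH2:8][CH2:1][CH:14](N)[CH:13]=O>>N[CH:14]=[CH2:1].C[CH2:8][CH:13]=O`, and the second reaction is `C1C/[C:2](=[N:6]/[H])[O:3][CH2:7]C1>>[H][H].C(C[C:2]#[N:6])C[CH:7]=[O:3]`.

The first reaction begins with an open chain of five carbons, `C[CH2:8][CH2:1][CH:14](N)[CH:13]=O`. A methyl group stands at one end and is joined to the methylene carbon C8. C8 is joined to the methylene carbon C1, C1 to the methine carbon C14, and C14 to the aldehyde carbon C13. C14 also bears the amino group, and the amino and aldehyde groups therefore sit on neighbouring carbons. Hydrogens sit on every carbon of the chain and on the nitrogen. The right-hand side of the arrow holds `N[CH:14]=[CH2:1]`, which contains C1, C14 and the amino group, and `C[CH2:8][CH:13]=O`, which contains the methyl group, C8 and the aldehyde group with C13. Two bonds break: C1-C8 and C14-C13. C8-C13 forms, and C14-C1 rises to a double bond. The ethyl unit, made of the methyl group and C8, thus moves from C1 to C13. The aldehyde group stays intact, with its oxygen and its hydrogen on C13. The amino group stays on C14, and each hydrogen stays on its atom from start to end. New at the end is a carbon-carbon double bond that carries the amino group. At the transition state the reacting atoms C8, C1, C14 and C13 form a ring of four atoms. All barriers here stand at ωB97M-V/def2-TZVP on geometries from B3LYP-D3(BJ)/def2-SVP in the gas phase; each barrier is counted from the minimum at the reactant end of the path. A frequency calculation at B3LYP-D3(BJ)/def2-SVP gives the zero-point and thermal terms; the temperature is 298.15 K. The first reaction's barrier in kcal/mol: electronic energy 91.2; with zero-point energy 88.1; enthalpy 88.2; free energy (harmonic, 1 atm) 88.6; free energy (low modes after Grimme, 1 M) 88.2.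

The second reaction begins with a ring, `C1C/[C:2](=[N:6]/[H])[O:3][CH2:7]C1`. This ring holds five carbons and one oxygen. The oxygen O3 links C2 and C7, and three methylene groups complete the ring between these two carbons. C2 carries the imino group: a double bond to N6, which bears H6. C7 carries H7 and a further hydrogen. The remaining hydrogens sit on the methylene groups. The right-hand side of the arrow holds `[H][H]`, made of H6 and H7, and `C(C[C:2]#[N:6])C[CH:7]=[O:3]`, an open chain with a cyano group at one end and an aldehyde group at the other. Three bonds break: C2-O3, which opens the ring, C7-H7 and N6-H6. H6-H7 forms. C7-O3 rises to a double bond, and N6-C2 rises to a triple bond. O3 ends as the aldehyde oxygen on C7, and N6 ends as the cyano nitrogen on C2. The three methylene groups pass through unchanged and now form the chain between the cyano and aldehyde groups. New at the end are the cyano group, the aldehyde group and molecular hydrogen, and the ring is gone. At the transition state the reacting atoms H6, N6, C2, O3, C7 and H7 form a ring of six atoms. From electronic energy to free energy, the second reaction's barrier in kcal/mol reads 88.5 (electronic energy), 81.3 (zero-point energy added), 81.3 (enthalpy), 81.5 (free energy, harmonic, 1 atm), 81.4 (free energy, low modes after Grimme, 1 M). From 1 atm to 1 M neither free-energy barrier moves: in each reaction one species becomes one saddle point. Apart from the standard state, the last step moves the first reaction's barrier by -0.4 and the second's by -0.1 kcal/mol: the low modes' treatment after Grimme.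

Both right-hand sides hold an aldehyde group, and both reactants hold a nitrogen on a carbon. The reactant of the first reaction already holds an aldehyde group, whereas the reactant of the second reaction holds none. The amino nitrogen of the first reaction keeps its bonds throughout, whereas the imino nitrogen of the second reaction ends in a cyano group. The first reaction starts from an open chain and rearranges its carbon connections. The second reaction starts from a ring and keeps every carbon-carbon connection. Read as a pair, in the second reaction a hydrogen is among the atoms whose bonds form or break, in the first reaction none is; both start from one molecule and end as more than one; the two are paired because their electronic barriers lie within 5.0 kcal/mol, their heavy atoms within three, they share no molecule and are not of one class. In electronic energy the first reaction's barrier is the higher by 2.7 kcal/mol, in free energy (low modes after Grimme, 1 M) by 6.8 kcal/mol: the gap has grown by 4.1 kcal/mol. Step by step, the first reaction's barrier less the second's changes by +4.1 with zero-point energy, by +0.1 on the way to enthalpy, by +0.2 on the way to free energy and by -0.3 kcal/mol in the last step; a plus raises the first reaction's barrier against the second's. The largest of the four parts is that of zero-point energy; that step leads in 81 of every 100 pairs of this kind (a hydrogen at the changing bonds in one reaction alone; both from one molecule to more than one) chosen as this one is, computed alike, in which one step leads at all. Adding zero-point energy moves the second reaction's barrier by -7.2 and the first reaction's by -3.1 kcal/mol: the second reaction's step is the lower. The bond N6-H6, which breaks in the second reaction, sits on the imino group, outside the ring of the drawn reactant. The drawings show eleven bonds to hydrogen at the start of the first reaction and nine at the start of the second. Above 2,500 cm-1 the first reaction has eleven modes in the reactant and eleven at the saddle point, the second nine and seven; in both the first count equals the number of bonds to hydrogen atoms; the second reaction has two such modes fewer at its saddle point and two bonds to hydrogen that break, C7-H7 and N6-H6; the first reaction has none fewer and none that breaks. Of the two zero-point steps the modes above 2,500 cm-1 give +0.9 in the first reaction and -9.3 kcal/mol in the second, the lower in the second reaction; all other modes together give -4.0 in the first and +2.1 kcal/mol in the second. As in 82 of 100 pairs of this kind, the reaction with a hydrogen among the atoms whose bonds form or break has the lower zero-point step; this share is counted over all pairs of the kind, and asks only which zero-point step is the lower. The modes above 2,500 cm-1 are the stretches of the bonds to hydrogen; in the second reaction the two bonds to hydrogen that break have no such stretch at the saddle point, and these stretches' zero-point energy comes off the barrier; of the gap of 10.2 kcal/mol that the modes above 2,500 cm-1 put between the two zero-point steps, all other modes together close 6.1 kcal/mol again.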